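Which bonds have to be made and broken in `FC(F)[C:5]#[N+:1][S-:7].CC(=O)O[CH:6]=[C:2](C)C>>CC(=O)O[C@@H:6]1[S:7][N:1]=[C:5](C(F)F)[C:2]1(C)C`? Read the labels and you find two new bonds, C5-C2 and S7-C6. Does anything break outright? Nothing does: C5-N1, drawn as a triple bond, drops to a double bond, and C2-C6, drawn as a double bond, drops to a single bond.

Now take the reactants one at a time. What is `FC(F)[C:5]#[N+:1][S-:7]`? Its reacting part is the run C5, N1, S7, with a formal plus charge on N1 and a formal minus charge on S7. C5 also carries the difluoromethyl group. Each end of that run takes a new bond, while N1 in the middle gains no new neighbour.

And `CC(=O)O[CH:6]=[C:2](C)C`? You see a carbon-carbon double bond between C2 and C6. C6 carries one hydrogen and the ester oxygen of the acetate group, and C2 carries two methyl groups.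

Which end goes to which? As drawn, C5 bonds to C2, the carbon with the methyl groups, and S7 bonds to C6, the carbon with the ester oxygen.

Count the ring in `CC(=O)O[C@@H:6]1[S:7][N:1]=[C:5](C(F)F)[C:2]1(C)C`: C6, S7, N1, C5, C2. That makes five atoms: one sulfur, one nitrogen and three carbons. The sulfur-nitrogen bond of the reactant stays and forms one side of this ring. What has become of each atom? C2 now has four carbon neighbours: its two methyl groups, C5 and C6. C5 keeps the difluoromethyl group and has a double bond to N1. C6 holds S7, the ester oxygen, its hydrogen and C2, and it is drawn with a defined configuration. The formal charges on N1 and S7 are gone, and every atom of both reactants ends up in the one product.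

No structure was relaxed in a solvent: each number there rests on single points at the gas-phase geometries and is set against the gas phase; energies are electronic, at B3LYP-D3(BJ)/def2-SVP, the barrier counted from the complex of the two partners; 0.5 kcal/mol or less counts as about the same. For this step the calculation finds a barrier of 10.0 kcal/mol in the gas phase. With the conductor-like model, acetonitrile raises the barrier by 1.6 kcal/mol; toluene raises it by 0.8 kcal/mol. With SMD, acetonitrile raises the barrier by 2.0 kcal/mol; toluene raises it by 1.2 kcal/mol. Which of the two continuum models is used, the conductor-like one or SMD, moves the barrier by no more than 0.5 kcal/mol for either solvent. Charges are IAO charges. The labelled atoms are C5 and N1 of the carbon-nitrogen triple bond, the terminal sulfur S7, and the alkene carbons C2 and C6; at them C5-C2 and S7-C6 form, C5-N1 drops to a double bond and C2-C6 drops to a single bond. Signs aside, the labelled atoms bear 0.13 e more charge at the transition state than at the reactant end of the path. Of every 100 steps computed alike whose labelled atoms bear over 0.10 e more charge, signs aside, at the transition state, acetonitrile in the conductor-like model lowers the barrier in 62, leaves it about the same in 21 and raises it in 17: this step is one of the 17 with the higher barrier; in SMD acetonitrile raises this step's barrier.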